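`FC(F)(F)C1(C(F)(F)F)C[C:4](=[S:2])C1.C1CC1[C:3](=[O:9])[O:5][OH:1]`

The thiocarbonyl carbon C4 lies in a four-membered ring, and the ring carbon across from it carries two trifluoromethyl groups. In the partner, the carbonyl carbon C3 bears a cyclopropyl group and the peroxy chain O5-O1, which ends in H1. The reaction as drawn is `FC(F)(F)C1(C(F)(F)F)C[C:4](=[S:2])C1.C1CC1[C:3](=[O:9])[O:5][OH:1]>>FC(F)(F)C1(C(F)(F)F)C[C:4](=[S:2]=[O:1])C1.C1CC1[C:3]([OH:9])=[O:5]`. As drawn, from left to right, this step is an oxidation of a thiocarbonyl compound at sulfur to a sulfine (a thiocarbonyl oxide) by a peracid. The bonds S2-O1 and H1-O9 form, and O1-H1 and O1-O5 break; O5-C3 rises to a double bond and C3-O9 drops to a single bond.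

The forecaster pictured O1 passing to S2 in one cyclic motion with H1 migrating to O9. The forecaster reasoned that the soft, polarizable sulfur would be an excellent partner for the electrophilic peroxide oxygen. It expected no charged intermediate to be needed, and it expected that to keep the barrier easy to cross. The forecaster thought the trifluoromethyl groups would be felt only weakly at S2. The forecaster judged the cyclopropyl group a spectator to the oxygen transfer. The forecaster reasoned that the reaction energy would come from trading a weak oxygen-oxygen single bond for a strong sulfur-oxygen bond. It mistakenly took the carbon-sulfur pi bonding to be lost in the sulfine, which in fact keeps its C4-S2 double bond; it expected this supposed loss to temper that gain, and it expected the step to stay downhill.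

The setting, unless another is named: electronic energy, ωB97M-V/def2-TZVP//B3LYP-D3(BJ)/def2-SVP, the gas phase, with a barrier measured from the separated molecules. The calculation gives a barrier of 19.0 kcal/mol at ωB97M-V/def2-TZVP//B3LYP-D3(BJ)/def2-SVP in the gas phase, in electronic energy, above the separated molecules. The blind forecast of 12.0 kcal/mol for the barrier in electronic energy above the separated molecules at ωB97M-V/def2-TZVP//B3LYP-D3(BJ)/def2-SVP in the gas phase turned out 7.0 kcal/mol too low. The first correction brings a barrier of 18.2 kcal/mol at ωB97M-V/def2-TZVP//B3LYP-D3(BJ)/def2-SVP in the gas phase, in electronic energy with zero-point energy, above the separated molecules. The enthalpy of activation is the enthalpy of the transition state minus that of the starting molecules, which is the electronic energy difference corrected for zero-point and thermal motion. Next comes a barrier of 18.4 kcal/mol at ωB97M-V/def2-TZVP//B3LYP-D3(BJ)/def2-SVP in the gas phase, in enthalpy, above the separated molecules. The step to free energy brings a barrier of 28.2 kcal/mol at ωB97M-V/def2-TZVP//B3LYP-D3(BJ)/def2-SVP in the gas phase, in free energy (harmonic, 1 atm), above the separated molecules. The treatment of low modes then brings a barrier of 30.9 kcal/mol at ωB97M-V/def2-TZVP//B3LYP-D3(BJ)/def2-SVP in the gas phase, in free energy (low modes after Grimme, 1 atm), above the separated molecules. A change of standard state yields a barrier of 26.3 kcal/mol at ωB97M-V/def2-TZVP//B3LYP-D3(BJ)/def2-SVP in the gas phase, in free energy (harmonic, 1 M), above the separated molecules. Both choices at once yield a barrier of 29.0 kcal/mol at ωB97M-V/def2-TZVP//B3LYP-D3(BJ)/def2-SVP in the gas phase, in free energy (low modes after Grimme, 1 M), above the separated molecules.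

The two partners also form a complex, and this offers a second starting point. From there the climb comes out as a barrier of 23.9 kcal/mol at ωB97M-V/def2-TZVP//B3LYP-D3(BJ)/def2-SVP in the gas phase, in electronic energy, above the complex of the two partners. Its free-energy counterpart is a barrier of 24.7 kcal/mol at ωB97M-V/def2-TZVP//B3LYP-D3(BJ)/def2-SVP in the gas phase, in free energy (harmonic, 1 atm), above the complex of the two partners. The low-mode treatment brings a barrier of 23.8 kcal/mol at ωB97M-V/def2-TZVP//B3LYP-D3(BJ)/def2-SVP in the gas phase, in free energy (low modes after Grimme, 1 atm), above the complex of the two partners.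

Now to where the step leads. The double-zeta geometry level shows a -43.4 kcal/mol reaction energy at B3LYP-D3(BJ)/def2-SVP in the gas phase, in electronic energy, between the minima at the two ends of the path. The step has a -52.2 kcal/mol reaction energy at ωB97M-V/def2-TZVP//B3LYP-D3(BJ)/def2-SVP in the gas phase, in electronic energy, between the minima at the two ends of the path. It also has a -45.3 kcal/mol reaction energy at ωB97M-V/def2-TZVP//B3LYP-D3(BJ)/def2-SVP in the gas phase, in electronic energy, between the separate, relaxed molecules of the two sides. The blind forecast of -45.0 kcal/mol for the reaction energy in electronic energy between the separate, relaxed molecules of the two sides at ωB97M-V/def2-TZVP//B3LYP-D3(BJ)/def2-SVP in the gas phase turned out 0.3 kcal/mol too high, which counts as a hit.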